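On seeing `C[C:3](C)=[S+:7][O-:6].O=C/[CH:8]=[CH:1]/c1ccco1>>C[C:3]1(C)[S:7][O:6][C@@H:8](C=O)[C@@H:1]1c1ccco1`, the forecaster thought that the aldehyde would polarise the alkene.

As drawn, from left to right, this step is a 1,3-dipolar cycloaddition of a sulfine (a thiocarbonyl oxide) to an alkene. Partner A is `C[C:3](C)=[S+:7][O-:6]`, which bears C3, O6 and S7, and partner B is `O=C/[CH:8]=[CH:1]/c1ccco1`, which bears C1 and C8.

Reading the drawing for myself: C3 carries two methyl groups and is double-bonded to S7, S7 carries O6, and the formal charges are plus on S7 and minus on O6. In partner B, C1 bears the furyl ring, C8 bears the aldehyde group, and a double bond joins the two. The product has a ring of five atoms, C3, S7, O6, C8 and C1, with C3-C1 and O6-C8 as the new bonds. C3-S7 drops to a single bond, and so does C1-C8. S7-O6 is drawn single on both sides. The product carries no formal charges, and the aldehyde group and the furyl ring are drawn the same on both sides.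

Back to the forecast. The forecaster reasoned that C1 would be the electrophilic position of the alkene. It thought the two methyl groups would push electron density toward C3, which would make C3 the nucleophilic end. To the forecaster O6 would be the electronegative end, so the pairing as drawn would be the natural one. The forecaster reasoned that the methyl groups would keep the carbon-carbon contact from getting very short at the saddle point. The carbon-oxygen contact should stay the longer of the two. The forecaster pictured one forming bond well along and the other barely started, and it concluded that the saddle point would sit midway overall. The forecaster assumed a reactive sulfine and an activated alkene, and it inferred a barrier from those two traits.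

Now the computed geometry, with the carbon-carbon contact up: the path gives C3-C1 at 1.56 Å at the product end of the path and C3-C1 at 2.27 Å at the transition state. The forecast of 2.20 Å for C3-C1 came out 0.07 Å too short, which counts as a hit. The carbon-oxygen contact comes next, with O6-C8 at 1.42 Å at the product end of the path and O6-C8 at 2.01 Å at the transition state. The forecast of 2.50 Å for O6-C8 came out 0.49 Å too long.

Bond orders now. The bond orders are of Wiberg's kind, in the IAO basis and the charges are IAO charges, at B3LYP-D3(BJ)/def2-SVP. How far have the two forming bonds come? The saddle point carries a C3-C1 bond order of 0.37 at the transition state and an O6-C8 bond order of 0.38. The three bonds already present in the partners carry a C3-S7 bond order of 1.24, a C1-C8 bond order of 1.36 and an S7-O6 bond order of 1.10. C3-C1 stands at 38% of its change in bond order, and O6-C8 stands at 40% of its change in bond order. At the transition state, O6-C8 and C3-C1 are about equally far along. The two bonds form more evenly than the forecaster guessed when it pictured one well along and the other barely started. The blind forecast that the transition state would be central does not hold: the saddle point is early.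

What does the motion across the saddle look like? The optimised structure has a single imaginary frequency of 426i cm-1. Of the stretching of the two forming bonds in the imaginary mode, C3-C1 makes up 55%. Along the path the bonds change in one stage.

On to the energies. The level is ωB97M-V/def2-TZVP//B3LYP-D3(BJ)/def2-SVP in the gas phase and the energies are given in electronic energy, unless something else is named; a barrier is counted from the complex of the two partners. The transition state computed for this step is the endo one. Bending the partners into their saddle-point shapes has a price on both sides: the electronic distortion energy of partner B at B3LYP-D3(BJ)/def2-SVP in the gas phase, 13.2 kcal/mol, is smaller than that of partner A, 20.5 kcal/mol. Once distorted, the two partners meet with an electronic interaction energy of -18.6 kcal/mol between the two distorted partners at the transition state at B3LYP-D3(BJ)/def2-SVP in the gas phase. The step as a whole comes with a -17.4 kcal/mol reaction energy in electronic energy between the minima at the two ends of the path at ωB97M-V/def2-TZVP//B3LYP-D3(BJ)/def2-SVP in the gas phase.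

Last question: how high is the climb from the complex? With the saddle point and the minima on both sides kept as optimised at B3LYP-D3(BJ)/def2-SVP, the barrier in electronic energy above the complex of the two partners in the gas phase comes to 22.8 kcal/mol at B3LYP-D3(BJ)/def2-SVP, 23.1 kcal/mol at B3LYP-D3(BJ)/6-31G(d), 26.4 kcal/mol at ωB97X-D/def2-SVP, 34.9 kcal/mol at ωB97X-D/def2-TZVP and 31.5 kcal/mol at ωB97M-V/def2-TZVP. The blind forecast of 15.0 kcal/mol for the barrier in electronic energy above the complex of the two partners at ωB97M-V/def2-TZVP//B3LYP-D3(BJ)/def2-SVP in the gas phase came out 16.5 kcal/mol too low.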